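The groups on the reacting atoms can be read straight from the drawing, `[CH:5]#[CH:2].COCO[BH:8]OCOC>>COCO[B:8](OCOC)[CH:5]=[CH2:2]`. The alkyne carbons C5 and C2 are joined by a triple bond, and each bears a single hydrogen of its own as its sole substituent. The two ends of this molecule are alike as drawn, and the labels alone tell them apart. The boron atom B8 of the borane bears the hydrogen H8 and two methoxymethoxy groups, each bound to boron through an oxygen atom. Each of these groups is a chain of oxygen, methylene, oxygen and methyl, read outward from boron. Boron has three neighbours, one hydrogen and two oxygens, and no atom in either molecule carries a formal charge. The step drawn here, read from left to right, is a hydroboration of an alkyne by a free monomeric borane, boron and hydrogen adding to one side over four centres. The four centres are B8, H8, C5 and C2. Across them the bond B8-H8 breaks, and C5-B8 and C2-H8 form. The product, `COCO[B:8](OCOC)[CH:5]=[CH2:2]`, has C5-C2 as a double bond; C5 now bears boron and its own hydrogen, and C2 bears the former H8 and its own hydrogen, which makes it a methylene end. In this class two molecules meet at the saddle point; its barriers here are measured from the separated molecules, at B3LYP-D3(BJ)/def2-SVP, on that level's own geometries and harmonic frequencies, each gas ideal at 1 atm, 298.15 K. From electronic to Gibbs free energy a barrier adds three changes: zero-point energy, thermal enthalpy, and entropy times minus the temperature. In free energy the barrier of this step reads 36.8 kcal/mol, in electronic energy 26.9 kcal/mol: they differ by the correction, +9.9 kcal/mol. Taken alone the entropy term amounts to +10.5 kcal/mol; joining two freely moving molecules into one unit at the saddle point trades translation and rotation for vibration. 76 of this class's steps give a median correction of +13.5 kcal/mol; their middle four fifths span +10.9 kcal/mol to +14.5 kcal/mol; the step told here lies under that range. On a further step of the class add 13.5 kcal/mol to the electronic barrier and keep a margin of 2.6 kcal/mol: that held in at least four of five counted steps. 26.9 kcal/mol plus 13.5 kcal/mol makes 40.4 kcal/mol; computed: 36.8 kcal/mol; the gap, 3.6 kcal/mol, lies outside the margin.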